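I start where the forecaster started. The forecaster pictured a ring of reacting atoms that would shift its bonds in a single thermal event. I check that against the drawing before I go on.

The reactant is `CC(=O)N/[CH:2]=[CH:9]/[O:4][CH2:3]/[CH:6]=[CH:7]/C`. I trace the chain: C2, C9, O4, C3, C6, C7. Six atoms. C2 carries the acetamido nitrogen. C7 carries a methyl group. The product is `CC(=O)N[C@@H:2]([C@H:7](C)[CH:6]=[CH2:3])[CH:9]=[O:4]`. So C2-C7 forms. O4-C3 breaks. C9-O4 rises to a double bond, and that gives the aldehyde. C3-C6 rises to a double bond, and that gives the terminal alkene. C2-C9 drops to a single bond. C6-C7 drops to a single bond. That is the whole bookkeeping, and I commit to it.

Now the forecaster's reasoning on the height. The forecaster reasoned that the acetamido nitrogen would push electron density toward C2. It thought this should bring the barrier under that of the unsubstituted parent. The forecaster judged that the methyl group on C7 would take back part of that gain. It reasoned that the ordered ring would carry a cost of its own.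

Then the geometry. The forecaster expected the carbon-oxygen bond to be stretched beyond a single bond at the saddle point. It expected the new carbon-carbon bond to be still long there. The forecaster thought that the making and the breaking would stand near the middle of their course, so it expected a central transition state.

That is all I take from the forecast. Now the calculation, item by item.

What does the saddle point look like? The reacting atoms form a ring of six atoms, a chair, and the path runs in one stage.

I take the forming bond. The optimised structure has C2-C7 measuring 2.46 Å at the transition state, against C2-C7 measuring 1.54 Å at the product end of the path. The blind forecast of 2.26 Å for C2-C7 at the transition state is 0.20 Å shorter than the calculated value.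

Next the breaking bond. It starts with O4-C3 measuring 1.43 Å at the reactant end of the path, and the saddle point shows O4-C3 measuring 2.05 Å at the transition state. On this length, the forecast of 1.95 Å for O4-C3 is 0.10 Å shorter than the calculated value and counts as a hit.

How far has each bond come? I need a convention here: bond orders are Wiberg bond orders in the IAO basis and charges are IAO charges, at B3LYP-D3(BJ)/def2-SVP. The calculation finds a C2-C7 bond order of 0.25 at the transition state and an O4-C3 bond order of 0.34. In terms of progress, C2-C7 has made 26% of its change in bond order, and O4-C3 has made 64% of its change in bond order. As for the sequence, along the path O4-C3 changes before C2-C7. The four bonds around the ring come next. I read a C9-O4 bond order of 1.47 at the transition state and a C3-C6 bond order of 1.45. On the other side stand a C2-C9 bond order of 1.39 and a C6-C7 bond order of 1.49.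

Where on the path does that place the saddle point? On average the two forming and breaking bonds stand at 45% of their change in bond order. The blind forecast that the transition state would be central holds: this is a central transition state.

One look at the oxygen. It carries -0.34 e on O4 at the reactant end of the path and -0.42 e on O4 at the transition state.

Now the energies. The convention comes once: energies are given in free energy (low modes after Grimme, 1 atm) at ωB97M-V/def2-TZVP//B3LYP-D3(BJ)/def2-SVP in the gas phase, unless something else is named, and a barrier is counted from the reactant at its lowest located minimum. For the overall change I get a -18.7 kcal/mol reaction energy in free energy (low modes after Grimme, 1 atm) between the separate, relaxed molecules of the two sides at ωB97M-V/def2-TZVP//B3LYP-D3(BJ)/def2-SVP in the gas phase. The climb to the chair comes out as a barrier of 30.3 kcal/mol in free energy (low modes after Grimme, 1 atm) above the reactant at its lowest located minimum at ωB97M-V/def2-TZVP//B3LYP-D3(BJ)/def2-SVP in the gas phase. Against that number, the blind forecast of 27.0 kcal/mol for the barrier in free energy (low modes after Grimme, 1 atm) above the reactant at its lowest located minimum at ωB97M-V/def2-TZVP//B3LYP-D3(BJ)/def2-SVP in the gas phase lies 3.3 kcal/mol under the calculated value.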